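Reacting atoms and what sits on them, as drawn in `CC(C)[C:2]1=[C:3](C)[CH2:9][S:5](=O)(=O)[CH2:8]1>>CC(C)[C:2]([C:3](C)=[CH2:9])=[CH2:8].O=[S:5]=O`: C2 carries an isopropyl group, C3 a methyl group, C8 and C9 two hydrogens each, and S5 two oxygens, each on a double bond to sulfur. The step drawn here, read from left to right, is a cheletropic loss of sulfur dioxide from a 3-sulfolene to a diene. The left side is one molecule, `CC(C)[C:2]1=[C:3](C)[CH2:9][S:5](=O)(=O)[CH2:8]1`, a five-membered ring of four carbons and one sulfur. Inside that ring, C2 and C3 share the double bond, C2 is bonded to C8, C3 is bonded to C9, and S5 is bonded to both C8 and C9. The right side is two separate molecules. One is the diene `CC(C)[C:2]([C:3](C)=[CH2:9])=[CH2:8]`, an open chain of C8, C2, C3 and C9 with a methylene group at each end. The other is `O=[S:5]=O`, which is S5 with its two oxygens and no carbon partner. Two bonds are gone on the right side: C8-S5 breaks and C9-S5 breaks. New on the right side are two double bonds: C8-C2 rises to a double bond, and C3-C9 rises to a double bond. C2-C3 drops to a single bond, and it links those two double bonds. A reaction energy is the difference between the separate, relaxed molecules of the two sides; one set of geometries, optimised at B3LYP-D3(BJ)/def2-SVP, serves both levels; electronic energies in the gas phase are used throughout. At B3LYP-D3(BJ)/def2-SVP this step's reaction energy is 12.6 kcal/mol; at B3LYP-D3(BJ)/def2-TZVP it is 17.9 kcal/mol; that is a shift of +5.3 kcal/mol. For this class (493 counted steps), the shift has a median of +4.1 kcal/mol, eight of ten from +2.3 kcal/mol to +5.6 kcal/mol; this step is among those counted and lies inside that span. For a further step of this class, the class's rule gives its reaction energy at B3LYP-D3(BJ)/def2-TZVP as the one at B3LYP-D3(BJ)/def2-SVP plus 4.1 kcal/mol; the margin is 1.8 kcal/mol, that span's farthest reach from its median; the margin is on the shift between the two levels alone, not on how accurate either level is. Applied to this step, the rule turns 12.6 kcal/mol into 16.7 kcal/mol (plus 4.1 kcal/mol); at B3LYP-D3(BJ)/def2-TZVP the calculation gives 17.9 kcal/mol, 1.2 kcal/mol away, inside the margin.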